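`COC[C:1]#[N+:4][CH-:7][C:6](OC)=[O:2]>>COC[c:1]1[n:4][cH:7][c:6](OC)[o:2]1`

`CO[C:6](=[O:2])[CH-:7][N+:4]#[C:1]c1ccc(F)cc1>>CO[c:6]1[o:2][c:1](-c2ccc(F)cc2)[n:4][cH:7]1`

The pair shown is made of two reactions of a single class: each time, from left to right as drawn, a ring closure of a C-acyl nitrile ylide to an oxazole.

The single change between the two reactions is the group on C1: the methoxymethyl member carries a methoxymethyl group there, the 4-fluorophenyl member a 4-fluorophenyl group. On the left-hand side of each reaction stands an open-chain nitrile ylide. In it, C1 is triply bonded to N4, which bears the positive formal charge; N4 is bonded to C7, which bears the negative formal charge and one hydrogen; and C7 is bonded to the ester carbon C6, with O2 as its carbonyl oxygen. On the right-hand side of each stands a neutral oxazole, a five-membered ring of C1, N4, C7, C6 and O2. The one new bond is C1-O2, which closes the ring, and none is broken. As drawn, C6-O2 drops to a single bond, C7-C6 rises to a double bond, and C1-N4 drops from a triple to a double bond. On both sides the group stands directly on C1, an atom whose bonds change: the methoxymethyl member attaches through its methylene carbon, the 4-fluorophenyl member through a ring carbon, with the fluorine at the para position. On the right-hand side, C1 is the ring carbon between N4 and O2.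

Either member's reaction energy is a difference between the reactant and the product, each at its lowest located minimum: right-hand side less left-hand side; neither the kind of energy nor the medium changes: each number is an electronic reaction energy in the gas phase; structures are not part of the comparison: reactants and products are those optimised at B3LYP-D3(BJ)/def2-SVP for both levels; lower means further towards the negative; at 1.0 kcal/mol or less apart, two reaction energies are too close to call.

For the reaction energy at B3LYP-D3(BJ)/def2-SVP the calculation returns -18.9 kcal/mol for the methoxymethyl member and -24.0 kcal/mol for the 4-fluorophenyl member; the two differ by 5.1 kcal/mol, with the 4-fluorophenyl member the lower.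

At B3LYP-D3(BJ)/def2-TZVP, -17.4 kcal/mol is computed as the reaction energy of the methoxymethyl member, -21.1 kcal/mol as that of the 4-fluorophenyl member; the 4-fluorophenyl member's reaction energy is the lower of the two, by 3.7 kcal/mol.

On paper, the 4-fluorophenyl member's reaction forwards and the methoxymethyl member's backwards add up to an exchange, whose energy is the 4-fluorophenyl member's reaction energy less the methoxymethyl member's.

The step from B3LYP-D3(BJ)/def2-SVP to B3LYP-D3(BJ)/def2-TZVP changes the reaction energy of the methoxymethyl member by +1.5 kcal/mol and that of the 4-fluorophenyl member by +2.9 kcal/mol: the difference goes from -5.1 kcal/mol to -3.7 kcal/mol, a change of 1.4 kcal/mol.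

Within the class (40 counted pairs from 41 reactions), signs aside, the median is 2.2 kcal/mol for a reaction energy's shift and 0.4 kcal/mol for a difference's change, and 0.7 kcal/mol bounds the change in eight pairs out of ten; of 29 pairs with a lower member at B3LYP-D3(BJ)/def2-SVP, that member is still the lower at B3LYP-D3(BJ)/def2-TZVP in 28, the other one in none, and the call is too close in 1; this pair was itself counted for the class.

In the case of one more pair from this class, the difference at B3LYP-D3(BJ)/def2-SVP serves as the estimate at B3LYP-D3(BJ)/def2-TZVP, to within 0.7 kcal/mol eight times out of ten; the ranking is kept in 28 of 29 ranked pairs; a difference changes by 0.4 kcal/mol in the median, a reaction energy on its own shifts by 2.2 kcal/mol: at least twice as much; the 0.7 kcal/mol reflects how the differences scatter, not how accurate either level is.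

The rule, applied to this pair, misses by 1.4 kcal/mol, outside the 0.7 kcal/mol allowed; at B3LYP-D3(BJ)/def2-SVP as at B3LYP-D3(BJ)/def2-TZVP, the lower reaction energy belongs to the 4-fluorophenyl member.

How often such an estimate holds was counted on some computed cases of the class; for further cases it may hold less often.

With the geometries unchanged, a better level, ωB97M-V/def2-TZVP, gives reaction energies of -26.9 kcal/mol for the methoxymethyl member and -30.7 kcal/mol for the 4-fluorophenyl member.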